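`c1ccc([N+:8](=[CH2:7])[O-:1])cc1.C[C:4](C=O)=[CH2:2]`

Start with what you can read off the drawing. On one partner, N8 carries a phenyl ring and O1, and it also holds C7, a methylene end; N8 bears the positive formal charge and O1 the negative one. On the other partner, C4 carries a methyl group and a formyl group, and C2 is a methylene end. Here is the reaction as drawn, with the reacting atoms labelled: `c1ccc([N+:8](=[CH2:7])[O-:1])cc1.C[C:4](C=O)=[CH2:2]>>C[C@:4]1(C=O)[CH2:7][N:8](c2ccccc2)[O:1][CH2:2]1`.

Which bonds have to change? C7-C4 forms and O1-C2 forms, so a ring of five atoms closes in the product. C7-N8 drops to a single bond, and so does C4-C2. As drawn, from left to right, this step is a 1,3-dipolar cycloaddition of a nitrone to an alkene.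

Where does the calculation start? The saddle point and the minima on both sides were optimised at B3LYP-D3(BJ)/def2-SVP. At that saddle point the reacting atoms form a ring of five atoms, and the shape is endo, with the formyl group s-cis to the reacting C4-C2 double bond. Every other level you meet today is a single point on those same structures.

So you have three open questions. How high is the barrier? How much energy separates the two sides? And how far do these numbers differ from level to level?

Before any number, note that energies are given in electronic energy at B3LYP-D3(BJ)/def2-SVP in the gas phase and a barrier is counted from the separated molecules, unless something else is named. The geometry's own level gives you a 2.6 kcal/mol barrier in electronic energy above the separated molecules at B3LYP-D3(BJ)/def2-SVP in the gas phase. For the two sides of the step, the same structures yield a reaction energy of -30.6 kcal/mol in electronic energy between the separate, relaxed molecules of the two sides at B3LYP-D3(BJ)/def2-SVP in the gas phase.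

Now change the level, and begin with M06-2X/6-31G(d). What is the barrier there? You now have a 4.3 kcal/mol barrier in electronic energy above the separated molecules at M06-2X/6-31G(d)//B3LYP-D3(BJ)/def2-SVP in the gas phase. The two sides of the step stand at a reaction energy of -39.9 kcal/mol in electronic energy between the separate, relaxed molecules of the two sides at M06-2X/6-31G(d)//B3LYP-D3(BJ)/def2-SVP in the gas phase. What is the shift in the barrier? From B3LYP-D3(BJ)/def2-SVP to M06-2X/6-31G(d)//B3LYP-D3(BJ)/def2-SVP the barrier, counted from the separated molecules, rises by 1.7 kcal/mol; both barriers are in electronic energy in the gas phase.

Next, swap the basis set: what does M06-2X/6-311+G(d,p) give? On those same geometries you have a 7.2 kcal/mol barrier in electronic energy above the separated molecules at M06-2X/6-311+G(d,p)//B3LYP-D3(BJ)/def2-SVP in the gas phase. For the two sides you read a reaction energy of -35.3 kcal/mol in electronic energy between the separate, relaxed molecules of the two sides at M06-2X/6-311+G(d,p)//B3LYP-D3(BJ)/def2-SVP in the gas phase. And the shift? From B3LYP-D3(BJ)/def2-SVP to M06-2X/6-311+G(d,p)//B3LYP-D3(BJ)/def2-SVP the barrier, counted from the separated molecules, rises by 4.6 kcal/mol; both barriers are in electronic energy in the gas phase.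

One more level remains, with a functional of another name. Here the saddle point stands at an 8.4 kcal/mol barrier in electronic energy above the separated molecules at ωB97M-V/def2-TZVP//B3LYP-D3(BJ)/def2-SVP in the gas phase. The two sides come out with a reaction energy of -34.2 kcal/mol in electronic energy between the separate, relaxed molecules of the two sides at ωB97M-V/def2-TZVP//B3LYP-D3(BJ)/def2-SVP in the gas phase. What is the shift this time? From B3LYP-D3(BJ)/def2-SVP to ωB97M-V/def2-TZVP//B3LYP-D3(BJ)/def2-SVP the barrier, counted from the separated molecules, rises by 5.8 kcal/mol; both barriers are in electronic energy in the gas phase.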